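At the reactant end of the path stand two separate molecules, with every bond still as drawn on the left of this scheme: `[CH:4]#[N+:9][CH2-:8].C[C:3]#[C:2]c1cccnc1>>C[C:3]1=[C:2](c2cccnc2)[CH2:8][N:9]=[CH:4]1`. The step drawn here, read from left to right, is a 1,3-dipolar cycloaddition of a nitrile ylide to an alkyne.

Take the drawing apart atom by atom. The partner `[CH:4]#[N+:9][CH2-:8]` is a chain of three heavy atoms. C4 carries one hydrogen and is drawn with a triple bond to N9, which bears the formal positive charge. N9 is joined by a single bond to C8, a methylene end with the formal negative charge. The partner `C[C:3]#[C:2]c1cccnc1` is an alkyne with two different ends: C3 carries a methyl group and C2 carries a pyridine ring.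

Now the right-hand side, `C[C:3]1=[C:2](c2cccnc2)[CH2:8][N:9]=[CH:4]1`. Two bonds form, C4-C3 and C8-C2, and no bond is drawn as breaking. The chain and the alkyne close up into a five-membered ring made of C3, C2, C8, N9 and C4. The methyl group stays on C3 and the pyridine ring stays on C2. The pyridine ring is drawn alike on both sides. C3-C2 and C4-N9 are each drawn triple on the left and double on the right. The formal charges on N9 and C8 are gone from the drawing. Those four carbons and N9 are the atoms to watch.

For the two new bonds, the bond orders are of Wiberg's kind, in the IAO basis. What follows is electronic energy at B3LYP-D3(BJ)/def2-SVP in the gas phase wherever nothing else is named, with each barrier counted from the complex of the two partners. The path has a single stage.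

Take C4 and C3, then C8 and C2, on the climb: 25% into the stretch of the path in which the bonds change, the electronic energy at B3LYP-D3(BJ)/def2-SVP in the gas phase stands at 12.4 kcal/mol above the complex of the two partners; C4-C3 is 2.35 Å long (bond order 0.24), C8-C2 is 2.54 Å long (0.17).

Where on the way to C4-C3 and C8-C2 does the transition state lie? The transition state lies at 27% of the stretch of the path in which the bonds change.

How high is the pass that C4, C3, C8 and C2 have to cross? It comes to a 12.5 kcal/mol barrier in electronic energy above the complex of the two partners at B3LYP-D3(BJ)/def2-SVP in the gas phase, and on the same geometry a fresh calculation comes to a 14.1 kcal/mol barrier in electronic energy above the complex of the two partners at ωB97M-V/def2-TZVP//B3LYP-D3(BJ)/def2-SVP in the gas phase.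

How far have C4-C3 and C8-C2 come at that pass? The two forming bonds have made 20% of their change in bond order at the transition state, on average: by that measure (under 40% early, over 60% late) it is early; where it lies on the way, in per cent of the stretch, is another measure.

Then C4-C3 and C8-C2 once again: 98% into the stretch of the path in which the bonds change, the electronic energy at B3LYP-D3(BJ)/def2-SVP in the gas phase stands at 65.1 kcal/mol below the complex of the two partners; C4-C3 is 1.53 Å long (bond order 1.05), C8-C2 is 1.66 Å long (0.93).

At 98% of that stretch the path is not yet at its end: the energy there lies 19.7 kcal/mol above the minimum at the product end of the path. The step as drawn has a -84.8 kcal/mol reaction energy in electronic energy between the minima at the two ends of the path at B3LYP-D3(BJ)/def2-SVP in the gas phase.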